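Start with what the forecaster could see: two drawn reactants, the drawn product, the list of bonds that change, and the method to be used. What could it not see? Any energy, any length, any bond order from the calculation. Here is the reaction, atoms labelled: `C[C:4]1=[CH:8]C[CH:9]=[CH:6]1.O=C(C(F)(F)F)[CH:2]=[CH2:5]>>C[C:4]1=[CH:6][C@H:9]2C[C@@H:8]1[C@@H:2](C(=O)C(F)(F)F)[CH2:5]2`. To fix the names, partner A is `C[C:4]1=[CH:8]C[CH:9]=[CH:6]1`, which bears C4, C6, C8 and C9, and partner B is `[CH2:5]=[CH:2]C(=O)C(F)(F)F`, which bears C2 and C5. Read the drawing with me. Partner A is a five-membered ring with two double bonds and a methyl group on C4. Partner B is a vinyl group, C2 and C5, whose C2 bears a carbonyl group with a trifluoromethyl group on it. C8-C2 forms and C9-C5 forms, and the product is bicyclic. In the drawing C4-C6 rises to a double bond, while C4-C8, C6-C9 and C2-C5 drop to single bonds.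

How did the forecaster get from there to its guesses? The forecaster reasoned that the trifluoromethyl ketone would pull electrons strongly out of the vinyl group. It reasoned that the methylated ring would pair well with such an alkene, so the barrier should come down. The forecaster thought that the ring, already locked in the shape needed for reaction, would help further. The forecaster expected unequal new bonds. It reasoned that the terminal carbon C5 would carry the largest coefficient and would bond to C9 ahead of the other pair. The carbon C2, which carries the ketone, was expected to reach C8 later, so C9-C5 should be the shorter distance and C8-C2 the longer one. The forecaster argued that a strongly exothermic reaction with such a barrier should have an early transition state.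

Now to the calculation, and geometry comes ahead of energy. The reacting atoms form a ring of six at the transition state, which is endo, with the carbonyl group s-cis to the reacting double bond C2-C5. How long is the bond at the ketone-bearing carbon there? The optimised saddle point has C8-C2 measuring 2.74 Å at the transition state. The forecast of 2.50 Å for C8-C2 was 0.24 Å too short. And the bond at the terminal carbon? You find C9-C5 measuring 1.99 Å. On that distance, the forecast of 2.15 Å for C9-C5 was 0.16 Å too long.

How high is the climb? A word on conventions: barriers are counted from the separated molecules; unless something else is named they are given in electronic energy, in the gas phase, at ωB97M-V/def2-TZVP//B3LYP-D3(BJ)/def2-SVP. The calculation gives a barrier in electronic energy above the separated molecules at ωB97M-V/def2-TZVP//B3LYP-D3(BJ)/def2-SVP in the gas phase that comes to 6.1 kcal/mol. The blind forecast of 12.0 kcal/mol for the barrier in electronic energy above the separated molecules at ωB97M-V/def2-TZVP//B3LYP-D3(BJ)/def2-SVP in the gas phase was 5.9 kcal/mol too high.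

Where on the path does the saddle point sit? You need one definition here: by bond order is meant the Wiberg bond order in the IAO basis, by charge the IAO charge, at B3LYP-D3(BJ)/def2-SVP. Bond by bond, C8-C2 has covered 15% of the way to its product bond order at the transition state, and C9-C5 has covered 49% of the way to its product bond order. Averaged over the pair, the two forming bonds have made 32% of their change in bond order on average. As to the position, the blind forecast that the transition state would be early holds: this is an early transition state.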